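Start with what the drawing settles, before any energy is asked for. The reaction as drawn is `Cl[C:2]([CH:3]=[CH2:6])=[CH2:4].CNC(=O)[CH:8]=[CH2:7]>>CNC(=O)[C@H:8]1[CH2:6][CH:3]=[C:2](Cl)[CH2:4][CH2:7]1`. Two new bonds close the ring, C6-C8 and C4-C7. C3-C2 rises to a double bond, while C6-C3, C2-C4 and C8-C7 each drop to a single bond. The product ring has six atoms, with C8 across from C2. The methylamide group sits on C8, an atom that takes on a new bond. The halogen sits on C2, which takes on no new partner, and C2 stands next to C4, an end of the new C4-C7 bond.

What differs between the two members? The halogen and nothing else: the chloro member starts from `C=CC(=C)Cl`, the fluoro member from `C=CC(=C)F`, and both meet `C=CC(=O)NC`.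

What should that swap do to the barrier? The drawing alone carries no energy, so the reasoning has to come from somewhere. The forecaster reasoned that fluorine would withdraw electrons through the bonds much more strongly than chlorine. The forecaster argued that a fluorine on C2 would lower the filled frontier orbital of the diene and make it a poorer partner for the electron-poor amide. The forecaster mistakenly took chlorine's lone pairs to be more available for donation, though chlorine is the weaker π donor of the two. Its softer electron cloud should add stabilising contact with the approaching partner. The forecaster concluded that the chloro member would have the lower barrier and put a size on the gap.

Barriers are counted from the separated molecules; unless something else is named they are given in electronic energy, in the gas phase, at ωB97M-V/def2-TZVP//B3LYP-D3(BJ)/def2-SVP. On the order of the two members, the blind forecast that the chloro member would have the lower barrier holds: the barrier in electronic energy above the separated molecules at ωB97M-V/def2-TZVP//B3LYP-D3(BJ)/def2-SVP in the gas phase for the chloro member, 16.6 kcal/mol, is lower than that for the fluoro member, 17.9 kcal/mol. The blind forecast of 1.2 kcal/mol for the gap by which the chloro member would lie below the other, both barriers taken in electronic energy above the separated molecules at ωB97M-V/def2-TZVP//B3LYP-D3(BJ)/def2-SVP in the gas phase, came out 0.1 kcal/mol too small, which counts as a hit. From one member to the other, the barrier in electronic energy above the separated molecules at ωB97M-V/def2-TZVP//B3LYP-D3(BJ)/def2-SVP in the gas phase of the chloro member lies 1.3 kcal/mol below that of the fluoro member.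

A barrier is a single number, and a sceptic wants to see the structure behind it. The halogen stands beside C4, and the question goes there: how long is C4-C7 in each member, and how long is C6-C8? Bond orders are Wiberg bond orders in the IAO basis, at B3LYP-D3(BJ)/def2-SVP. C6-C8 at the transition state of the chloro member, 2.45 Å, is longer than C4-C7, 2.10 Å, and at the transition state of the chloro member, C4-C7 is further along than C6-C8.

Now swap the halogen and ask the same thing. C4-C7 at the transition state of the fluoro member, 2.10 Å, is shorter than C6-C8, 2.44 Å, and at the transition state of the fluoro member, C4-C7 is further along than C6-C8.

Do the bond orders or the evenness of the change part the two? The two members are about the same in the C6-C8 distance, the C4-C7 distance, the mean share of their change in bond order that the two forming bonds have made and the synchronicity, all at the transition state. And where on the path do the two saddle points stand? The transition state is early in both members.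

What remains is the far end of the step, where the two product rings differ in the halogen on C2 alone. The reaction energy in electronic energy between the separate, relaxed molecules of the two sides at ωB97M-V/def2-TZVP//B3LYP-D3(BJ)/def2-SVP in the gas phase for the fluoro member, -47.3 kcal/mol, is higher than that for the chloro member, -48.5 kcal/mol.

One more question for a sceptic: does the order of the barriers hang on the method? The barrier in electronic energy above the separated molecules at B3LYP-D3(BJ)/def2-SVP in the gas phase for the chloro member, 10.2 kcal/mol, is lower than that for the fluoro member, 11.4 kcal/mol.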